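Let us put the step on the board and take our time over it: `C/[N+:8]([CH2-:2])=[CH:7]/C.C[C:5]#[C:4]CO>>C[N:8]1[CH2:2][C:4](CO)=[C:5](C)[C@H:7]1C`.

The forecaster thought of the triple bond as inert, with nothing on it but a methyl group at C5 and a hydroxymethyl group at C4. It reasoned that no withdrawing group would help that bond along.

The step drawn here, read from left to right, is a 1,3-dipolar cycloaddition of an azomethine ylide to an alkyne.

Partner A is `[CH2-:2]/[N+:8](C)=[CH:7]\C`, which bears C2, C7 and N8, and partner B is `C[C:5]#[C:4]CO`, which bears C4 and C5.

We read the drawing slowly. N8 carries a methyl group and a formal positive charge, C2 carries the formal negative charge, and C7 carries a methyl group and is double-bonded to N8. Two bonds form, C7-C5 and C2-C4. In the product, C7-N8 is drawn as a single bond and C5-C4 as a double bond. The ring that closes has five atoms: N8, C2, C4, C5 and C7.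

Back to the forecaster's reasoning, then. The forecaster reasoned that partner A should give strongly from its high-lying filled orbital into the empty orbital of the triple bond, and that this would offset the inert partner. It reasoned that the loss of freedom as two molecules combine should add an entropic cost to the free energy.

The forecaster expected the two forming bonds to differ. The forecaster reasoned that C2 should be the open end, since it has no substituent and should carry most of the negative charge; C7 would be the more substituted end. The forecaster concluded that C2-C4 should be the more advanced bond and the shorter one, while C7-C5 should lag behind it. The forecaster argued that turning two pi bonds into two sigma bonds should release a great deal of free energy, so the transition state should look like the separated partners and should be early, with both forming bonds still long.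

We turn now to the calculation, and we agree on our terms. Unless something else is named, an energy here is a free energy (harmonic, 1 M) at ωB97M-V/def2-TZVP on geometries from B3LYP-D3(BJ)/def2-SVP in the gas phase and a barrier is counted from the separated molecules.

The frontier orbitals come up on the board next. The calculation places the HOMO of partner A at -4.1 eV at B3LYP-D3(BJ)/def2-SVP and the HOMO of partner B at -7.0 eV at B3LYP-D3(BJ)/def2-SVP. The empty orbitals appear as the LUMO of partner A at 0.2 eV at B3LYP-D3(BJ)/def2-SVP and the LUMO of partner B at 0.7 eV at B3LYP-D3(BJ)/def2-SVP. The gap from the HOMO of partner B to the LUMO of partner A at B3LYP-D3(BJ)/def2-SVP, 7.1 eV, is larger than the gap from the HOMO of partner A to the LUMO of partner B at B3LYP-D3(BJ)/def2-SVP, 4.8 eV.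

Now the height of the climb. Level after level on the same structures (the saddle point and the minima on both sides, from B3LYP-D3(BJ)/def2-SVP), the barrier in free energy (harmonic, 1 M) above the separated molecules in the gas phase reads 12.7 kcal/mol at B3LYP-D3(BJ)/def2-SVP, 15.7 kcal/mol at B3LYP-D3(BJ)/def2-TZVP, 15.8 kcal/mol at M06-2X/def2-TZVP, 14.2 kcal/mol at PBE0-D3(BJ)/def2-TZVP and 15.4 kcal/mol at ωB97M-V/def2-TZVP. The blind forecast of 23.0 kcal/mol for the barrier in free energy (harmonic, 1 M) above the separated molecules at ωB97M-V/def2-TZVP//B3LYP-D3(BJ)/def2-SVP in the gas phase came out 7.6 kcal/mol too high.

Across the whole step we write down a -67.0 kcal/mol reaction energy between the separate, relaxed molecules of the two sides, in free energy (harmonic, 1 M) at ωB97M-V/def2-TZVP//B3LYP-D3(BJ)/def2-SVP in the gas phase.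

Let us look at what the saddle point costs each molecule. Partner A needs 6.9 kcal/mol of electronic energy to distort partner A into its transition-state shape at B3LYP-D3(BJ)/def2-SVP in the gas phase. Partner B needs 8.2 kcal/mol of electronic energy to distort partner B into its transition-state shape at B3LYP-D3(BJ)/def2-SVP in the gas phase. On the other side of the ledger we note an electronic interaction energy of -15.8 kcal/mol between the two distorted partners at the transition state at B3LYP-D3(BJ)/def2-SVP in the gas phase.

We go on to the geometry of that saddle point. The optimised structure has C7-C5 at 2.46 Å at the transition state. The forecast of 2.45 Å for C7-C5 came out 0.01 Å too short, which counts as a hit.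

At the methylene end of partner A, the same structure has C2-C4 at 2.48 Å. The forecast of 2.25 Å for C2-C4 came out 0.23 Å too short.

In the finished ring we find C7-C5 at 1.52 Å at the product end of the path and C2-C4 at 1.51 Å.

Let us add the bond orders beside those lengths. Bond orders are Wiberg bond orders in the IAO basis and charges are IAO charges, at B3LYP-D3(BJ)/def2-SVP. The two new contacts carry a bond order of 0.22 for C7-C5 at the transition state and a bond order of 0.22 for C2-C4. The bonds present from the start stand at a bond order of 1.33 for C7-N8, a bond order of 1.32 for C2-N8 and a bond order of 2.54 for C5-C4.

On average the two forming bonds stand at 21% of their change in bond order. Along the path the bonds change in one stage, and along the path C7-C5 and C2-C4 change together.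

That leaves the look of the saddle point as a whole. The blind forecast that the transition state would be early holds: the transition state is early.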